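I start from `C[C:8]1([CH:2]=[C:5]=[NH:4])C[NH:7]1`. C8 is a ring carbon of a three-membered ring that also holds N7 and a methylene group. C8 bears a methyl group and the side chain. That chain begins at C2, which carries one hydrogen. C2 is double-bonded to C5, and C5 is double-bonded to N4, which carries a hydrogen. N7 carries a hydrogen too.

Now the product, `[H]/[N:4]=[C:5]1/[CH:2]=[C:8](C)C[NH:7]1`. It has a five-membered ring: N7, C5, C2, C8 and the methylene carbon. I go through the bonds. N7-C5 forms. N7-C8 breaks. C8-C2 rises to a double bond. C5-C2 drops to a single bond. N4 stays outside the new ring, still drawn with a double bond to C5.

At the saddle point the reacting atoms N7, C8, C2 and C5 form a ring of four. N4 lies outside that ring.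

How high is this step? And how far does the answer depend on the level that is asked? I fix the convention before any energy: barriers are counted from the minimum at the reactant end of the path; unless something else is named they are given in electronic energy, in the gas phase, at B3LYP-D3(BJ)/def2-SVP. The saddle point and both minima were optimised there. Every other level is a single point on those structures.

I take the shifts before the barriers. What does the dispersion term do? I find that at B3LYP-D3(BJ)/def2-SVP, in electronic energy, the D3(BJ) dispersion term moves the barrier, counted from the minimum at the reactant end of the path, by 0.9 kcal/mol, which counts as about the same.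

Next level. What comes of the change? In the calculation, set against B3LYP-D3(BJ)/def2-SVP, M06-2X/def2-TZVP//B3LYP-D3(BJ)/def2-SVP raises the barrier, counted from the minimum at the reactant end of the path, by 10.0 kcal/mol, both in electronic energy in the gas phase.

One level is left. Here, set against B3LYP-D3(BJ)/def2-SVP, ωB97M-V/def2-TZVP//B3LYP-D3(BJ)/def2-SVP raises the barrier, counted from the minimum at the reactant end of the path, by 6.5 kcal/mol, both in electronic energy in the gas phase.

Now the barriers themselves, in the same order. My starting value for the step is a 39.7 kcal/mol barrier in electronic energy above the minimum at the reactant end of the path at B3LYP-D3(BJ)/def2-SVP in the gas phase. With the dispersion term left out, the computed value is a 40.6 kcal/mol barrier in electronic energy above the minimum at the reactant end of the path at B3LYP/def2-SVP//B3LYP-D3(BJ)/def2-SVP in the gas phase. The next single points give a 49.7 kcal/mol barrier in electronic energy above the minimum at the reactant end of the path at M06-2X/def2-TZVP//B3LYP-D3(BJ)/def2-SVP in the gas phase. The final set of single points yields a 46.1 kcal/mol barrier in electronic energy above the minimum at the reactant end of the path at ωB97M-V/def2-TZVP//B3LYP-D3(BJ)/def2-SVP in the gas phase.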